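Which bonds change in the step `COc1cccc([N:2]([SiH3:5])[C:8](C)=[O:7])c1>>COc1cccc(/[N:2]=[C:8](\C)[O:7][SiH3:5])c1`, and what barrier does it have?

Si5-O7 forms. Si5-N2 breaks. The step drawn here, read from left to right, is a 1,3-shift of a silyl group from nitrogen to oxygen. The reactant is a tertiary amide. Its nitrogen, N2, carries three groups: the silyl group through Si5, the acetyl group through C8, and a benzene ring. That ring has a methoxy group in the meta position relative to N2. C8 carries a methyl group and is double-bonded to the carbonyl oxygen, O7. Si5 carries three hydrogens and has N2 as its fourth neighbour. The molecule is neutral, and no atom has a formal charge as drawn. Si5 and O7 are not bonded in the reactant. N2 and O7 are both attached to C8, so the two ends of the shift are separated by that one carbon.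

Two further bonds change in the same step: N2-C8 rises to a double bond, and C8-O7 drops to a single bond. The three hydrogens on Si5, the methyl group on C8 and the benzene ring on N2 stay where they are, and no ring forms or opens between the drawn structures. The product is a silyl imidate, in which O7 now bears Si5 and C8, while N2 bears the benzene ring and its double bond to C8.

The geometries come from B3LYP-D3(BJ)/def2-SVP; the barriers, electronic energies in the gas phase, count from the reactant at its lowest located minimum. +1.2 kcal/mol: by so much this step's barrier moves from B3LYP/def2-SVP, 11.0 kcal/mol, to B3LYP-D3(BJ)/def2-SVP, 12.2 kcal/mol. Eight of ten of the 137 steps of its class computed alike show a move between +0.6 kcal/mol and +1.5 kcal/mol, with a median of +1.0 kcal/mol: this step lies inside that span. The barrier at B3LYP/def2-SVP with the class's median added came within 0.5 kcal/mol of the barrier at B3LYP-D3(BJ)/def2-SVP in eight of ten or more of these steps: allow for as much on a next step of the class. For this step the sum is 12.0 kcal/mol and the barrier at B3LYP-D3(BJ)/def2-SVP 12.2 kcal/mol: 0.2 kcal/mol apart, within the allowance; taken as it is, the barrier at B3LYP/def2-SVP misses that at B3LYP-D3(BJ)/def2-SVP by 1.2 kcal/mol; this step is itself among the 137 steps counted.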